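`CC(=O)[N-:6]/[N+:1](C)=[N:2]/C.C/[CH:5]=[CH:8]/C`

The bonds to be made and broken lie among N1, N2, N6, C5 and C8 in the reaction as drawn: `CC(=O)[N-:6]/[N+:1](C)=[N:2]/C.C/[CH:5]=[CH:8]/C>>CC(=O)[N:6]1[N:1](C)[N:2](C)[C@H:5](C)[C@H:8]1C`. The step drawn here, read from left to right, is a 1,3-dipolar cycloaddition of an azimine to an alkene. Two bonds are new on the product side: N2-C5 and N6-C8. No link between two atoms is lost outright; N2-N1 drops to a single bond, and C5-C8 drops to a single bond. The molecule on the left is an open chain of three nitrogens, N6, N1 and N2. N6 carries an acetyl group and a formal negative charge, N1 carries a methyl group and a formal positive charge, and N2, joined to N1 by the double bond, carries a methyl group. Its partner is a butene, drawn trans, with one methyl group and one hydrogen on each of C5 and C8. The product is a neutral, saturated ring of five atoms, three nitrogens and two carbons. In it, N2 has three single bonds, to N1, its methyl group and C5, and N6 has three, to N1, the acetyl carbon and C8. C5 and C8 are stereocentres in the drawn product. The geometries come from B3LYP-D3(BJ)/def2-SVP and stay the same at both levels; the comparison is of electronic energies in the gas phase; reaction energies are differences between the separate, relaxed molecules of the two sides. This step's reaction energy is -44.2 kcal/mol at B3LYP-D3(BJ)/def2-SVP and -46.1 kcal/mol at ωB97M-V/def2-TZVP: the reaction energy shifts by -1.9 kcal/mol. For this class (232 counted steps), the median shift is -1.5 kcal/mol and eight of ten fall between -2.9 kcal/mol and -0.2 kcal/mol; this step is among those counted and lies inside that span. On a further step of the class, its reaction energy at B3LYP-D3(BJ)/def2-SVP less 1.5 kcal/mol stands for the one at ωB97M-V/def2-TZVP, with a margin of 1.4 kcal/mol, that span's farthest reach from its median; the margin tells how well the one level can stand in for the other in this class, not how accurate either is. Applied to this step, the rule turns -44.2 kcal/mol into -45.7 kcal/mol (less 1.5 kcal/mol), where ωB97M-V/def2-TZVP gives -46.1 kcal/mol, 0.4 kcal/mol away, inside the margin.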